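At the reactant end of the path, before any bond has started to change, the molecule is a neutral four-membered ring carrying a benzyl group, `C1=C[C@@H](Cc2ccccc2)O1`. With the reacting atoms labelled, the step is drawn as `c1ccc(C[C@@H:4]2[CH:8]=[CH:1][O:2]2)cc1>>c1ccc(C/[CH:4]=[CH:8]/[CH:1]=[O:2])cc1`. As drawn, from left to right, this step is a four-electron ring opening of a 2H-oxete.

The ring of the reactant holds one oxygen and three carbons. Going round it, O2 is bonded to C1, C1 to C8, C8 to C4, and C4 back to O2. C1 and C8 are the two alkene carbons, joined by the one double bond of the ring. C4 is the saturated ring carbon. O2 is bonded to one carbon of each kind, C1 on the alkene side and C4 on the saturated side.

The groups on these atoms are few. C1 bears one hydrogen, and C8 bears one hydrogen. O2 carries nothing beyond its two ring bonds. C4 bears one hydrogen and the benzyl group, a methylene joined to a phenyl ring. C4 is also the one stereocentre of the molecule as drawn. The methylene stands between C4 and the phenyl ring, so the phenyl ring is bonded directly to none of the four reacting atoms.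

Now the changes between the two drawn ends. O2-C4 breaks, and with that the ring is gone. No pair of atoms that was unbonded in the reactant becomes bonded in the product. The other three bonds of the ring stay in place and change their order. O2-C1 rises to a double bond. C1 is then the carbon of an aldehyde group, still bearing its hydrogen. C1-C8 drops to a single bond. C8-C4 rises to a double bond. C4 is then an alkene carbon, and the stereocentre is gone.

No hydrogen moves, and the benzyl group stays on C4 throughout. Reactant and product are isomers, so one molecule gives one molecule. The product is an open chain, `[O:2]=[CH:1]/[CH:8]=[CH:4]/Cc1ccccc1`, an unsaturated aldehyde in which O2, C1, C8 and C4 stand in a row, with the benzyl group at the end of the row. Across C8-C4 the product is drawn trans, with C1 on one side and the benzyl methylene on the other.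

How far a bond has come means the share that it has made of its change in Wiberg bond order between the path's two ends; energies are electronic, at B3LYP-D3(BJ)/def2-SVP, in the gas phase, counted from the minimum at the reactant end of the path. The step has a barrier of 22.8 kcal/mol and a reaction energy of -27.6 kcal/mol. The saddle point has O2-C4 at 2.00 Å (bond order 0.51). There the breaking bond has come 48% of its way; in its class, 209 steps computed alike, the median is 48% and eight of ten lie between 45% and 57%: this step lies inside that span. Cut in two at their median reaction energy, -27.6 kcal/mol, these steps part so: the more downhill half has its saddle points at a median of 48%, the other half at 50%: 2 points apart, the more downhill half the less far along, but step by step the tie is weak (a correlation of +0.23 between reaction energy and progress; under +0.50): in this class the two halves do not part clearly; this step is of the more downhill half. Beside two other classes computed alike, from the most downhill on, each with its median reaction energy and the median of how far the bonds have come at its saddle points: a Diels-Alder reaction, 3,848 steps: -34.9 kcal/mol, 35%; this step's class, 209 steps: -27.6 kcal/mol, 48%; a [2+2] cycloreversion of a cyclobutanone to a ketene and an alkene, 32 steps: +22.7 kcal/mol, 52%. Within 9 points of the median of this step's class: there lie eight of ten or more of its steps, and so much a next step of the class has to allow for.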